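The forecaster saw the structures and the bonds that change. It saw no number of the calculation. The step is drawn as `C[S@@:3](=[O:2])[C@:9](C)(c1ccc([N+](=O)[O-])cc1)[CH3:5]>>C[S:3][OH:2].C[C:9](c1ccc([N+](=O)[O-])cc1)=[CH2:5]`. The step drawn here, read from left to right, is a sulfoxide syn elimination.

On the left stands a single molecule, `C[S@@](=O)C(C)(C)c1ccc([N+](=O)[O-])cc1`. Its sulfur S3 bears the oxygen O2, a methyl group and the carbon C9. C9 is a quaternary carbon: it carries S3, the methyl carbon C5, a second methyl group and a para-nitrophenyl ring. On the right stand two molecules. `C[S:3][OH:2]` keeps the methyl group on S3 and has the former H5 on O2. `[CH2:5]=[C:9](C)c1ccc([N+](=O)[O-])cc1` has a double bond between C9 and C5, with the ring still on C9. Reading the two sides against each other gives the changes. The H5-O2 bond forms. The H5-C5 bond breaks, and C9-S3 breaks in the same step. C5-C9 rises to a double bond, and S3-O2 drops to a single bond.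

The forecaster reasoned that O2 should take H5 from C5 in a cyclic motion as C9-S3 breaks. It expected a stretched C9-S3 bond at the transition state because the tertiary benzylic carbon should let this cleavage lead. It reasoned that H5 would still be shared between C5 and O2 at that point. It expected H5-O2 to be noticeably longer there than in the product. The forecaster concluded that the transition state should sit in the middle of the path. For the energy, the forecaster reasoned that the fully substituted C9 and the developing conjugated alkene would weaken the C9-S3 bond. It judged that the nitro group would disfavor positive character at C9 only slightly in a cyclic and largely neutral process. From this it expected a barrier somewhat below that of a simple alkyl sulfoxide.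

The calculation can now take these questions one at a time, beginning with the geometry and the electron distribution. Bond orders are Wiberg bond orders in the IAO basis and charges are IAO charges, at B3LYP-D3(BJ)/def2-SVP.

The bond to the quaternary carbon comes up for inspection at once. The path starts with C9-S3 measuring 1.93 Å at the reactant end of the path, and then comes C9-S3 measuring 2.62 Å at the transition state. The forecast of 2.35 Å for C9-S3 was 0.27 Å too short.

The migrating hydrogen is the next thing to look at, from its carbon side. Here the path starts with H5-C5 measuring 1.10 Å at the reactant end of the path, and then comes H5-C5 measuring 1.29 Å at the transition state. On the oxygen side the calculation has H5-O2 measuring 0.98 Å at the product end of the path and H5-O2 measuring 1.32 Å at the transition state. The forecast of 1.30 Å for H5-O2 was 0.02 Å too short, which counts as a hit.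

Charges on the reacting atoms come next, each taken at both points of the path. The sulfur atom goes from S3 with a charge of 1.00 e at the reactant end of the path to S3 with a charge of 0.60 e at the transition state. The oxygen atom goes from O2 with a charge of -0.86 e at the reactant end of the path to O2 with a charge of -0.68 e at the transition state. The migrating hydrogen appears as H5 with a charge of 0.12 e at the reactant end of the path and H5 with a charge of 0.23 e at the transition state.

How far has each bond come? The migrating hydrogen shows a bond order of 0.37 for H5-O2 and a bond order of 0.52 for H5-C5. The carbon-carbon bond of the alkene shows a bond order of 1.31 for C5-C9. In the comparison across the two breaking bonds, the bond order of H5-C5 at the transition state, 0.52, is larger than that of C9-S3, 0.28. H5-O2 stands at 45% of its change in bond order at the transition state, and H5-C5 stands at 48% of its change in bond order. H5-C5 and H5-O2 are about equally far along at the transition state, and along the path H5-C5 and H5-O2 change together. C9-S3 stands at 64% of its change in bond order at the transition state. Along the path the bonds change in one stage. On average the three forming and breaking bonds stand at 52% of their change in bond order at the transition state. The blind forecast that the transition state would be central holds: the transition state is central.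

What remains is the energy of the step. Energies are given in electronic energy at M06-2X/def2-TZVP//B3LYP-D3(BJ)/def2-SVP in the gas phase and a barrier is counted from the reactant at its lowest located minimum, unless something else is named. Between the two sides of the drawn equation the calculation places a reaction energy of 15.5 kcal/mol at M06-2X/def2-TZVP//B3LYP-D3(BJ)/def2-SVP in the gas phase, in electronic energy, between the separate, relaxed molecules of the two sides. To reach the transition state, the sulfoxide faces a 32.3 kcal/mol barrier at M06-2X/def2-TZVP//B3LYP-D3(BJ)/def2-SVP in the gas phase, in electronic energy, above the reactant at its lowest located minimum. The blind forecast of 26.0 kcal/mol for the barrier in electronic energy above the reactant at its lowest located minimum at M06-2X/def2-TZVP//B3LYP-D3(BJ)/def2-SVP in the gas phase was 6.3 kcal/mol too low.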